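`[F:8][C:5][F:2].CC(C)(c1c(F)c(F)c(F)c(F)c1F)[C:7]#[CH:9]>>CC(C)(c1c(F)c(F)c(F)c(F)c1F)[C:7]1=[CH:9][C:5]1([F:8])[F:2]`

`[F:8][C:5][F:2].COc1ccccc1C(C)(C)[C:7]#[CH:9]>>COc1ccccc1C(C)(C)[C:7]1=[CH:9][C:5]1([F:8])[F:2]`

The two reactions drawn here belong to one class: read from left to right, each is an addition of a singlet carbene to an alkyne (a cyclopropene forms).

Same in both: the carbene partner is difluorocarbene, one carbon, C5, carrying two fluorines, F8 and F2. Same too is the alkyne end: a terminal triple bond between C9, which bears the one hydrogen, and C7, which is attached to a quaternary carbon with two methyl groups on it. That quaternary carbon has no label, and its fourth bond goes to an aryl ring. Two bonds form in each reaction, C5-C9 and C5-C7, and none breaks as drawn. C9-C7 is drawn triple on the left and double on the right. F8 and F2 stay on C5 in the drawing.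

The one thing changed is that aryl ring. In the pentafluorophenyl member, the first reaction drawn, all five free ring positions carry fluorine. In the 2-methoxyphenyl member, the second drawn, a methoxy group sits on the ring carbon next to the point of attachment, and the other four free positions carry hydrogen. Note for later: the ring hangs on the quaternary carbon. It stands on no atom that gains a bond, but on a neighbour of one; its attachment carbon is one atom removed from C7.

Each product holds a three-membered ring. That ring is made of C5, C7 and C9, with the double bond between C7 and C9 and both fluorines on C5: a cyclopropene with the quaternary carbon and its aryl ring on C7.

Both kinds of energy are computed on one set of geometries, optimised at B3LYP-D3(BJ)/def2-SVP, with the harmonic frequencies from there; the barriers are given at B3LYP-D3(BJ)/def2-SVP, in the gas phase, all of them; the zero of both barriers is the separated molecules; which barrier is the lower is said only for gaps over 1.0 kcal/mol; the free energies are for 298.15 K, each molecule taken as an ideal gas at 1 atm; two freely moving molecules have become one body at the saddle point, which trades translation and rotation for vibration, and the free energy counts this trade where the electronic energy does not.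

In electronic energy the barrier is 3.1 kcal/mol for the pentafluorophenyl member and 4.0 kcal/mol for the 2-methoxyphenyl member; at 0.9 kcal/mol apart the two are too close to call.

For the pentafluorophenyl member the barrier in free energy is 14.9 kcal/mol, for the 2-methoxyphenyl member it is 16.0 kcal/mol; the gap is 1.1 kcal/mol, and the lower barrier is the pentafluorophenyl member's.

The pentafluorophenyl member's barrier moves by +11.8 kcal/mol from electronic energy to free energy, the 2-methoxyphenyl member's by +12.0 kcal/mol; the 2-methoxyphenyl member's barrier less the pentafluorophenyl member's makes a gap of +0.9 kcal/mol before the change and of +1.1 kcal/mol after, a move of 0.2 kcal/mol.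

With 79 pairs of 36 reactions of this class counted, the sizes of the moves have these medians: 11.8 kcal/mol for a barrier, 0.2 kcal/mol for a gap; for eight of ten gaps the move is 0.5 kcal/mol or less; 33 of the pairs have a gap that is called in electronic energy: in free energy the order is kept in 30 of these, turned round in none and too close to call in 3; this pair is among those counted.

Where a further pair of the class comes in, the gap in free energy is estimated as the gap in electronic energy, plus or minus 0.5 kcal/mol in eight cases of ten; a barrier by itself moves by 11.8 kcal/mol in the median, at least twice as far as a gap (0.2 kcal/mol); none of these numbers says how accurate the harmonic treatment is.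

With 0.2 kcal/mol, the move of this pair's gap lies within the allowance of 0.5 kcal/mol; the order of the two is too close to call in electronic energy and called in free energy, with the pentafluorophenyl member the lower.

How often such an estimate holds was counted on some computed cases of the class; for further cases it may hold less often.

On the same geometries the more reliable ωB97M-V/def2-TZVP gives electronic barriers of 10.2 kcal/mol for the pentafluorophenyl member and 10.8 kcal/mol for the 2-methoxyphenyl member.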